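The case begins with two small partners whose substituents can be read directly from the drawings. In `C=C/[CH:4]=[N+:1](/C)[O-:6]`, C4 bears a vinyl group and one hydrogen and is doubly bonded to N1. N1 carries a methyl group and O6, with the formal positive charge on N1 and the formal negative charge on O6. The atoms C4, N1 and O6 thus make a chain of three, with C4 and O6 at its ends. In `NC(=O)[CH:2]=[CH2:3]`, C2 bears the amide group and one hydrogen and is doubly bonded to C3, a methylene end with no other substituent. C2 and C3 are the two ends of the second partner. The ends of one partner can pair with the ends of the other in two ways, and the drawn product shows one of them: `C=C[C@@H:4]1[N:1](C)[O:6][C@H:2](C(N)=O)[CH2:3]1`. In this product, C4 is joined to C3 and O6 is joined to C2. The amide group therefore stands on the carbon next to O6, and the vinyl group stands on the carbon next to N1. The ring as drawn has five atoms and runs from N1 through O6, C2, C3 and C4 back to N1, with three atoms from the one partner and two from the other. N1 keeps its methyl group, and neither N1 nor O6 bears a formal charge in the product. N1-O6 is drawn as a single bond on both sides of the arrow. The double bond of the vinyl group and the amide group appear unchanged in the product, and C4 and C2 are stereocentres there. At the saddle point of this step the reacting atoms form a ring of five atoms, and the arrangement is exo, with the amide carbonyl group s-cis to the reacting double bond beside it.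

Each number in a solvent rests on single points at the gas-phase geometries, in electronic energy at B3LYP-D3(BJ)/def2-SVP, and is set against the gas phase; the barrier is counted from the complex of the two partners; up to 0.5 kcal/mol counts as about the same. For this step the calculation finds a barrier of 15.7 kcal/mol in the gas phase. In acetonitrile the conductor-like model raises the barrier by 0.7 kcal/mol and SMD raises it by 0.5 kcal/mol: the second counts as about the same as in the gas phase. In toluene the conductor-like model raises the barrier by 0.5 kcal/mol and SMD raises it by 0.5 kcal/mol: both count as about the same as in the gas phase. In the conductor-like model the barrier comes out about the same in acetonitrile and in toluene: 0.2 kcal/mol apart. By charge is meant the IAO charge. The labelled atoms are C4, N1 and O6 of the one partner and C2 and C3 of the other; at them C4-C3 forms, O6-C2 forms, C4-N1 drops to a single bond and C3-C2 drops to a single bond. At the transition state the labelled atoms bear 0.26 e less charge, signs aside, than at the reactant end of the path. Take 100 steps computed alike whose labelled atoms bear over 0.10 e less charge, signs aside, at the transition state: acetonitrile in the conductor-like model lowers the barrier in 31 of them, leaves it about the same in 36 and raises it in 33; this step is among the 33 with the higher barrier; in SMD acetonitrile leaves this step's barrier about the same.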